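Student: When `C/[CH:8]=[CH:6]\O` meets `[CH2:3]=[C:5](C)[C:4](C)=O` and gives `CCC(O)C(C)=O` and `C#CC`, which bonds change, and how high is the hill?

Tutor: List the bonds by label. H3-C8 forms and C4-C6 forms; C3-H3 breaks and C4-C5 breaks. The labelled reaction is `C/[CH:8]=[CH:6]\O.C[C:4](=O)[C:5](C)=[CH2:3]>>C[C:4](=O)[CH:6](O)[CH2:8]C.C[C:5]#[CH:3]`. Now look at what sits on these atoms. C4 is the carbonyl carbon of the ketone and carries a methyl group. C5 carries a methyl group and is doubly bonded to C3, the methylene carbon that holds H3. In the other reactant, C6 bears the hydroxyl group and C8 bears a methyl group. In the products the acetyl group stands on C6 and the former H3 stands on C8, while C5 and C3 share a triple bond in the alkyne. C6-C8 drops to a single bond. The reacting atoms form a ring of six at the saddle point. Three questions are open. How long are the four changing bonds there? Which of them has come further? How much energy does all this cost?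

The saddle point and the energies are the RGD1 data set's: electronic energies at B3LYP-D3/TZVP in the gas phase, each side as the set optimised it, each molecule on its own. The set assigned the saddle point to this reaction with a trained classifier and reports no path followed from it at a DFT level. Bond orders (Wiberg, IAO basis) and IAO charges are ours, at B3LYP-D3(BJ)/def2-SVP on the set's geometries.

The optimised saddle point has H3-C8 at 1.24 Å and C4-C6 at 1.63 Å and C3-H3 at 1.34 Å and C4-C5 at 1.80 Å at the transition state. Lengths of unlike bonds are awkward to set side by side, and the shares of bond-order change serve here. For the two bonds at C4, C4-C6 has made 86% of its change in bond order, and C4-C5 has made 39% of its change in bond order. In the calculation, C4-C6 is further along than C4-C5 at the transition state. For the two bonds to the hydrogen, H3-C8 has made 57% of its change in bond order at the transition state, and C3-H3 has made 58% of its change in bond order. Which side does the saddle point look like? By the computed bond orders, the transition state is late.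

Now the energies. For the forward direction the calculation finds a barrier of 67.7 kcal/mol above the separate reactants. Comparing the two sides yields a reaction energy of 17.5 kcal/mol. For the way back there is a reverse barrier above the separate products that comes to 50.2 kcal/mol.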